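`C/[N+:9]([CH2-:1])=[CH:3]\[C:6](C)=O.C[C:7]#[CH:8]`

How high is the barrier when this azomethine ylide adds to propyne, and how far does that number shift from one setting of the calculation to another?

Let us start with the drawing and leave energies aside for a moment. In the ylide, N9 carries a methyl group and stands between two carbons. C1 is a methylene end with the formal negative charge, and N9 bears the formal positive charge. C3 is joined to N9 by a double bond, holds one hydrogen and carries an acetyl group, whose carbonyl carbon is C6. In the other partner, C8 is the terminal alkyne carbon with its hydrogen, and C7 carries a methyl group. The reaction as drawn is `C/[N+:9]([CH2-:1])=[CH:3]\[C:6](C)=O.C[C:7]#[CH:8]>>C[N:9]1[CH2:1][CH:8]=[C:7](C)[C@H:3]1[C:6](C)=O`.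

Now read across the arrow. C1 and C3 are the two carbon ends of the ylide, with N9 between them, and C7 and C8 are the two ends of the triple bond. The labels pair these ends: C3-C7 forms and C1-C8 forms, and these are two new bonds in the same step. C7-C8 drops to a double bond. The methyl-bearing C7 ends up joined to the acetyl-bearing C3, and the terminal C8 ends up joined to the methylene carbon C1. The product `C[C:6](=O)[C@@H:3]1[C:7](C)=[CH:8][CH2:1][N:9]1C` has a five-membered ring, running N9, C1, C8, C7, C3 and back to N9. Its nitrogen has three single bonds and no formal charge, and C3 is a stereocentre as drawn. The saddle point of this step has the acetyl carbonyl group s-cis to the reacting C3-N9 double bond. So how high does it stand?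

Each number in a solvent rests on single points at the gas-phase geometries, in electronic energy at B3LYP-D3(BJ)/def2-SVP, and is set against the gas phase; the barrier is counted from the complex of the two partners; up to 0.5 kcal/mol counts as about the same. The calculation finds a barrier of 9.8 kcal/mol in the gas phase for this step. In the conductor-like model acetonitrile raises the barrier by 1.2 kcal/mol and toluene raises it by 0.6 kcal/mol. In SMD acetonitrile raises the barrier by 0.9 kcal/mol and toluene raises it by 0.2 kcal/mol: the second counts as about the same as in the gas phase. Which of the two continuum models is used, the conductor-like one or SMD, moves the barrier by no more than 0.5 kcal/mol for either solvent. Charges are IAO charges. The labelled atoms are the methylene carbon C1, the acetyl-bearing carbon C3 with its carbonyl carbon C6, the alkyne carbons C7 and C8, and the nitrogen N9: at them C3-C7 and C1-C8 form, C7-C8 drops to a double bond, and C3-C6 and C1-N9 are drawn single on both sides. The labelled atoms bear 0.14 e less charge, whatever its sign, at the transition state than at the reactant end of the path. Take 100 steps computed alike whose labelled atoms bear over 0.10 e less charge, signs aside, at the transition state: acetonitrile in the conductor-like model lowers the barrier in 31 of them, leaves it about the same in 35 and raises it in 34; this step is among the 34 with the higher barrier; in SMD acetonitrile raises this step's barrier.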